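`C[N:7]=[N+:6]=[N-:9].c1cc(C[C:5]#[CH:4])co1>>C[n:7]1[n:6][n:9][c:5](Cc2ccoc2)[cH:4]1`

`C=C[N:7]=[N+:6]=[N-:9].c1cc(C[C:5]#[CH:4])co1>>C=C[n:7]1[n:6][n:9][c:5](Cc2ccoc2)[cH:4]1`

Taken from left to right as drawn, the one reaction is a 1,3-dipolar cycloaddition of an azide to an alkyne and so is the other.

Both reactions use the same alkyne, `c1cc(C[C:5]#[CH:4])co1`: C4 is the terminal carbon, triple-bonded to C5, and C5 carries a methylene link to a furan ring. Both also use an azide, a chain of three nitrogens, N7, N6 and N9, drawn with a plus charge on N6 and a minus charge on N9. On the left-hand side of each reaction these are two separate molecules. On the right-hand side stands one molecule, a triazole, with a ring of five atoms: N7, N6, N9, C5 and C4. Count the new bonds on the right: two bonds form, N7-C4 and N9-C5. No pair of atoms bonded on the left-hand side comes apart. C4-C5, a triple bond on the left-hand side, is a ring bond on the right-hand side, and N6-N9 is a ring bond there too. The one group that changes is the one on N7: a methyl group in the methyl member, a vinyl group in the vinyl member. On both sides that group stands directly on N7, an atom whose bonds change, and on the right-hand side N7 is a ring atom bonded to C4.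

Either member's reaction energy is a difference between the separate, relaxed molecules of the two sides: right-hand side less left-hand side; two reaction energies within 1.0 kcal/mol of each other are too close to call; otherwise the more negative one is named as the lower; the structures of reactants and products were optimised once, in the gas phase, and both media use them; neither the kind of energy nor the level changes: each number is an electronic reaction energy at B3LYP-D3(BJ)/def2-SVP.

In the gas phase the methyl member shows a reaction energy of -76.9 kcal/mol, the vinyl member one of -73.8 kcal/mol; the methyl member's reaction energy is the lower of the two, by 3.1 kcal/mol.

In a conductor-like polarizable continuum model of acetonitrile, -78.0 kcal/mol is computed as the reaction energy of the methyl member, -74.8 kcal/mol as that of the vinyl member, so that the methyl member lies 3.2 kcal/mol lower.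

Subtracting the methyl member's reaction energy from the vinyl member's gives the energy of a formal exchange: the vinyl member's reaction forwards, the methyl member's backwards.

Between the gas phase and the conductor-like model of acetonitrile the shifts in reaction energy are -1.1 kcal/mol for the methyl member, -1.0 kcal/mol for the vinyl member; that takes the difference from +3.1 kcal/mol to +3.2 kcal/mol: a change of 0.1 kcal/mol.

For this class the count runs over 420 pairs, which draw on 327 reactions: signs aside, the median is 1.2 kcal/mol for a reaction energy's shift and 0.4 kcal/mol for a difference's change, and 1.0 kcal/mol bounds the change in eight pairs out of ten; ranking is possible in the gas phase for 264 pairs: in the conductor-like model of acetonitrile the ranking comes out the same in 215, opposite in 1, too close to call in 48; this pair was itself counted.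

Looking ahead to the next pair of this class, take the difference as it stands in the gas phase and use that value in the conductor-like model of acetonitrile: eight pairs out of ten stay within 1.0 kcal/mol; in 215 of the 264 ranked pairs the lower member stays the same; for a single reaction energy the median shift is 1.2 kcal/mol, two times the difference's 0.4 kcal/mol or more; the 1.0 kcal/mol reflects how the differences scatter, not how accurate the continuum model is.

Held against that rule, this pair's difference changes by 0.1 kcal/mol, within the rule's 1.0 kcal/mol; and the methyl member keeps the lower reaction energy from the gas phase to the conductor-like model of acetonitrile.

How often such an estimate holds was counted on some computed cases of the class; for further cases it may hold less often.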